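What happens, bond by bond, in this step, and how high is its barrier: `C[C@H:6]1[CH:4]=[C:9](c2ccccc2F)[CH2:3][C:5](=O)[O:8]1>>C/[CH:6]=[CH:4]\[C:9](c1ccccc1F)=[CH2:3].O=[C:5]=[O:8]`?

Start with what sits on the ring. C6 carries a methyl group and is bonded to the ring oxygen O8. C5, the next ring atom on from O8, is the carbonyl carbon, and its other ring neighbour is the methylene C3. C9 carries the fluorophenyl group and stands between C3 and C4, with a double bond to C4. C4 is in turn bonded to C6. The ring as drawn has six atoms.

Two bonds break: C3-C5 and C6-O8. In the drawn products, C3-C9 and C4-C6 rise to double bonds, C9-C4 drops to a single bond and O8-C5 rises to a double bond. As drawn, from left to right, this step is a retro-hetero-Diels-Alder loss of carbon dioxide from a 3,6-dihydro-2-pyranone to a diene.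

The forecaster reasoned that no bond would form between fragments, so the step should run through a single transition state in one stage. It reasoned that stretching C6-O8 would spread allyl-like character over C6, C4 and C9, with the aryl group on C9 helping. It expected the oxygen end to hold electron density comfortably, while C3-C5 should gain little until the diene was assembled. C6-O8 should therefore change before C3-C5. The forecaster judged that the transition state should be central, since the leading bond would be largely broken and the diene would be only partly developed. The forecaster argued that losing the conjugation between the ester oxygen and the carbonyl would cost energy before the diene stabilisation came back, and that this cost would decide the height of the barrier, but the premise is mistaken: that conjugation is not lost, and persists in carbon dioxide.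

For the path itself, unless something else is named, an energy here is an electronic energy at B3LYP-D3(BJ)/def2-SVP in the gas phase, and a barrier is counted from the minimum at the reactant end of the path. Charges are IAO charges and bond orders are Wiberg bond orders in the IAO basis. Follow C6-O8 and C3-C5 along the climb: at 24% of the stretch of the path in which the bonds change the electronic energy at B3LYP-D3(BJ)/def2-SVP in the gas phase is 29.1 kcal/mol above the minimum at the reactant end of the path, with C3-C5 at 1.55 Å (bond order 0.90), C6-O8 at 1.93 Å (0.61).

Where does the transition state lie? The transition state lies at 53% of the stretch of the path in which the bonds change. The blind forecast that the transition state would be central holds: judged by how far the bond changes have come at the transition state, 53% on average (under 40% early, over 60% late), the transition state is central; the per cent of the stretch says where it lies on the way, which is another measure.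

How high is the barrier? The calculation comes to a 46.0 kcal/mol barrier in electronic energy above the minimum at the reactant end of the path at ωB97M-V/def2-TZVP//B3LYP-D3(BJ)/def2-SVP in the gas phase. The path's own figure is a 39.7 kcal/mol barrier in electronic energy above the minimum at the reactant end of the path at B3LYP-D3(BJ)/def2-SVP in the gas phase. The blind forecast of 36.0 kcal/mol for the barrier in electronic energy above the minimum at the reactant end of the path at B3LYP-D3(BJ)/def2-SVP in the gas phase was 3.7 kcal/mol too low.

Do C6-O8 and C3-C5 change together or one after the other? The blind forecast that C6-O8 would change before C3-C5 along the path holds: along the path C6-O8 changes before C3-C5. C6-O8 reaches half of its change at 37% of the stretch of the path in which the bonds change, and C3-C5 reaches half of its change at 66% of that stretch. As for how the change runs, the blind forecast that the path would run in one stage holds: along the path the bonds change in one stage.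

Now look again at C3-C5 and C6-O8 on the other side of the transition state: at 98% of the stretch of the path in which the bonds change the electronic energy at B3LYP-D3(BJ)/def2-SVP in the gas phase is 19.0 kcal/mol above the minimum at the reactant end of the path, with C3-C5 at 2.32 Å (bond order 0.10), C6-O8 at 2.63 Å (0.01). At 98% of that stretch the path is not yet at its end: the energy there lies 16.8 kcal/mol above the minimum at the product end of the path. The calculation gives a reaction energy of 2.2 kcal/mol in electronic energy between the minima at the two ends of the path at B3LYP-D3(BJ)/def2-SVP in the gas phase.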